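The cyanomethyl member: `CS[C:9](=[S:6])[O:4][CH2:7][CH2:2]CC#N>>CS[C:9]([SH:6])=[O:4].N#CC[CH:2]=[CH2:7]`

The fluoro member: `CS[C:9](=[S:6])[O:4][CH2:7][CH2:2]F>>CS[C:9]([SH:6])=[O:4].F[CH:2]=[CH2:7]`

Each of the two reactions drawn here, read from left to right, is a Chugaev elimination.

The single change between the two structures is the group on C2: a cyanomethyl group in the cyanomethyl member, a fluorine atom in the fluoro member. Each starting molecule is a xanthate ester. A methylthio group and the thione sulfur S6 stand on C9, and O4 links C9 to the methylene carbon C7. C2 is bonded to C7 and carries H2. In the cyanomethyl member the chain runs on from C2 through one methylene carbon to the cyano group; in the fluoro member it ends at C2 with the fluorine. The changed group sits directly on C2, an atom whose bond to H2 breaks, and next to C7, whose bond to O4 breaks. In both reactions H2-S6 forms, H2-C2 breaks and C7-O4 breaks. C2-C7 rises to a double bond, O4-C9 rises to a double bond and C9-S6 drops to a single bond. At the transition state S6, C9, O4, C7, C2 and H2 form a ring of six atoms. Both reactions give one shared product, with the methylthio group on C9, O4 as its carbonyl oxygen and the former H2 on S6. The second product is an alkene: allyl cyanide from the cyanomethyl member, vinyl fluoride from the fluoro member.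

A gap is called only where it is larger than 1.0 kcal/mol; the zero of both barriers is the reactant at its lowest located minimum; each structure is the one optimised in the gas phase, with the solvent model added by a single-point calculation; electronic energy and the level B3LYP-D3(BJ)/def2-SVP apply to every barrier here.

The cyanomethyl member comes to a barrier of 41.0 kcal/mol in the gas phase, the fluoro member to one of 44.0 kcal/mol: the cyanomethyl member has the lower barrier, by 3.0 kcal/mol.

In a conductor-like polarizable continuum model of toluene the barrier is 40.4 kcal/mol for the cyanomethyl member and 43.0 kcal/mol for the fluoro member; between the two lies a gap of 2.6 kcal/mol, the cyanomethyl member being the lower.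

Set against the gas phase, the conductor-like model of toluene moves the cyanomethyl member's barrier by -0.6 kcal/mol and the fluoro member's by -1.0 kcal/mol; the gap, the fluoro member's barrier less the cyanomethyl member's, goes from +3.0 kcal/mol to +2.6 kcal/mol: a move of 0.4 kcal/mol.

Across 119 counted pairs of 134 reactions in this class, the median size of a barrier's move is 0.8 kcal/mol, that of a gap's move 0.3 kcal/mol; 0.6 kcal/mol or less is the move of eight gaps in ten; 86 of the pairs have a gap that is called in the gas phase: in the conductor-like model of toluene the order is kept in 80 of these, turned round in none and too close to call in 6; this pair is one of those counted.

With a further pair of the class in view, the gap in the gas phase carries over to the conductor-like model of toluene as it is, within 0.6 kcal/mol in eight cases of ten; a single barrier is another matter: its median move, 0.8 kcal/mol, is at least twice the gap's, 0.3 kcal/mol; the 0.6 kcal/mol comes from the spread of the gaps' moves and says nothing of the error of the continuum model.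

The gap of this pair moves by 0.4 kcal/mol, which lies within the 0.6 kcal/mol that covers eight cases of ten; the pair's order holds: the cyanomethyl member has the lower barrier in the gas phase and in the conductor-like model of toluene.

How often such an estimate holds was counted on some computed cases of the class; for further cases it may hold less often.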